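In the imine `O[CH2:1]/[N:6]=[CH:8]\[CH3:2]`, the hydroxyl group and two hydrogens, H1 among them, sit on C1, which is singly bonded to N6; N6 is doubly bonded to C8, and C8 bears one hydrogen and the methyl carbon C2. The chain holds no ring, and C1 and C2 stand three bonds apart, with N6 and C8 between them. The whole step as drawn is `O[CH2:1]/[N:6]=[CH:8]\[CH3:2]>>O[CH:1]=[N+:6]=[CH-:8].[CH4:2]`. The steps classed with this one are steps that start from one molecule, taken from two public data sets and computed anew; they share one pattern of bonds with it: a carbon-hydrogen bond forms, a carbon-carbon bond breaks, a carbon-hydrogen bond breaks and a carbon-nitrogen single bond becomes a double bond. The class takes in which changing bonds share an atom and leaves out all else in a structure; in size the members go up to 10 non-hydrogen atoms. One molecule enters and two leave: methane, `[CH4:2]`, and the chain fragment `[CH-:8]=[N+:6]=[CH:1]O`. Two bonds break and one forms. C2-C8 breaks, and the methyl carbon C2 no longer has any bond to the chain. C1-H1 breaks as well, and C2-H1 forms, so the hydrogen H1 taken from C1 becomes the fourth hydrogen on C2. The new bond C2-H1 joins atoms that start on opposite sides of N6. In the fragment, C1-N6 rises to a double bond, so N6 carries two double bonds and a formal positive charge, C1 bears the hydroxyl group and one hydrogen, and C8, left with one hydrogen and its double bond to N6, bears a formal negative charge. The two formal charges sit on neighbouring atoms, and the fragment is neutral overall. Both barriers count from the minimum at the reactant end of the path, at B3LYP-D3(BJ)/def2-SVP, with geometries and harmonic frequencies of that level, as an ideal gas at 298.15 K and 1 atm; in this class one molecule passes through the saddle point. Three terms lead from the electronic barrier to the free energy of activation: zero-point energy, thermal enthalpy, and minus the temperature times the entropy, each as a change. In electronic energy the barrier is 86.5 kcal/mol, in free energy 81.5 kcal/mol: this step's correction comes to -5.0 kcal/mol. 69 of this class's steps give a median correction of -6.3 kcal/mol; their middle four fifths span -7.3 kcal/mol to -4.1 kcal/mol; the step told here lies inside that range. The rule to carry over: electronic barrier less 6.3 kcal/mol gives the barrier in free energy, within 2.2 kcal/mol for at least four in five counted steps. On this step the rule predicts 80.2 kcal/mol, the calculation finds 81.5 kcal/mol, 1.3 kcal/mol away, inside the margin. B3LYP-D3(BJ)/def2-SVP puts this step's electronic barrier too low: on the same geometries ωB97M-V/def2-TZVP gives 94.3 kcal/mol.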